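What does the drawing alone settle? The step is `C[C:7](=O)[O:1]/[C:9](C)=[C:4](/c1cccnc1)[C:8](C(F)(F)F)=[O:3]>>C[C:7](=O)[O:3]/[C:8](C(F)(F)F)=[C:4](/c1cccnc1)[C:9](C)=[O:1]`. On the left, the acetyl carbon C7 sits on O1, and O1 sits on C9, which also carries a methyl group. C9 is double-bonded to C4, the carbon that carries the pyridine ring. C8, the neighbour of C4, carries the trifluoromethyl group and is double-bonded to O3. As drawn, O3-C7 forms and O1-C7 breaks. C4-C9 drops to a single bond, C8-C4 rises to a double bond, O3-C8 drops to a single bond and C9-O1 rises to a double bond. The step drawn here, read from left to right, is a 1,5-shift of an acyl group between the two oxygens of an enol ester of a 1,3-dicarbonyl compound.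

What could be claimed from these structures alone? The forecaster reasoned that the height would be set mainly by forming a tetrahedral-like acyl carbon at C7 while O1 was still partly bound. It reasoned that the trifluoromethyl group would make O3 a weaker donor and would push the barrier up slightly. The forecaster judged the ketone next to the trifluoromethyl group to be a destabilizing arrangement in the reactant. It thought the methyl ketone of the product a more comfortable situation. It concluded that the product should lie below the reactant.

What must be fixed before any height is named? The kind of energy and the place it is counted from. Unless something else is named, an energy here is an electronic energy at ωB97M-V/def2-TZVP on geometries from B3LYP-D3(BJ)/def2-SVP in the gas phase, and a barrier is counted from the reactant at its lowest located minimum.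

How high is the saddle point, then? The calculation finds a barrier in electronic energy above the reactant at its lowest located minimum at ωB97M-V/def2-TZVP//B3LYP-D3(BJ)/def2-SVP in the gas phase that comes to 15.4 kcal/mol. The blind forecast of 29.0 kcal/mol for the barrier in electronic energy above the reactant at its lowest located minimum at ωB97M-V/def2-TZVP//B3LYP-D3(BJ)/def2-SVP in the gas phase lies 13.6 kcal/mol over the calculated value.

What happens to that height once the vibrations enter the count? With zero-point energy the step has a barrier in electronic energy with zero-point energy above the reactant at its lowest located minimum at ωB97M-V/def2-TZVP//B3LYP-D3(BJ)/def2-SVP in the gas phase that comes to 14.9 kcal/mol. Enthalpy comes next, as a barrier in enthalpy above the reactant at its lowest located minimum at ωB97M-V/def2-TZVP//B3LYP-D3(BJ)/def2-SVP in the gas phase that comes to 14.4 kcal/mol. Free energy enters as a barrier in free energy (harmonic, 1 atm) above the reactant at its lowest located minimum at ωB97M-V/def2-TZVP//B3LYP-D3(BJ)/def2-SVP in the gas phase that comes to 16.2 kcal/mol. That figure treats every vibration as harmonic, so the soft ones need a second look. The treatment of low modes after Grimme places each vibration's entropy between that of a harmonic oscillator and that of a free rotor, closer to the rotor the softer the vibration, and it keeps zero-point energy and enthalpy harmonic. This treatment yields a barrier in free energy (low modes after Grimme, 1 atm) above the reactant at its lowest located minimum at ωB97M-V/def2-TZVP//B3LYP-D3(BJ)/def2-SVP in the gas phase that comes to 15.7 kcal/mol. The standard state is the remaining choice of this kind: the harmonic treatment has a barrier in free energy (harmonic, 1 M) above the reactant at its lowest located minimum at ωB97M-V/def2-TZVP//B3LYP-D3(BJ)/def2-SVP in the gas phase that comes to 16.2 kcal/mol, and the low-mode treatment has a barrier in free energy (low modes after Grimme, 1 M) above the reactant at its lowest located minimum at ωB97M-V/def2-TZVP//B3LYP-D3(BJ)/def2-SVP in the gas phase that comes to 15.7 kcal/mol.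

What does the choice of method do, with the geometries left alone? With the saddle point and the minima on both sides kept as optimised at B3LYP-D3(BJ)/def2-SVP, the barrier in electronic energy above the reactant at its lowest located minimum in the gas phase comes to 13.1 kcal/mol at B3LYP-D3(BJ)/def2-SVP, 12.8 kcal/mol at B3LYP-D3(BJ)/6-31G(d), 13.2 kcal/mol at B3LYP-D3(BJ)/def2-TZVP, 15.6 kcal/mol at ωB97X-D/6-311+G(d,p) and 15.4 kcal/mol at ωB97M-V/def2-TZVP. Each of these can be held against the level that supplied the geometries. Going from B3LYP-D3(BJ)/def2-SVP to B3LYP-D3(BJ)/6-31G(d)//B3LYP-D3(BJ)/def2-SVP, in electronic energy in the gas phase, moves the barrier, counted from the reactant at its lowest located minimum, by 0.3 kcal/mol, which counts as about the same. Going from B3LYP-D3(BJ)/def2-SVP to B3LYP-D3(BJ)/def2-TZVP//B3LYP-D3(BJ)/def2-SVP, in electronic energy in the gas phase, moves the barrier, counted from the reactant at its lowest located minimum, by 0.1 kcal/mol, which counts as about the same. Going from B3LYP-D3(BJ)/def2-SVP to ωB97X-D/6-311+G(d,p)//B3LYP-D3(BJ)/def2-SVP, in electronic energy in the gas phase, raises the barrier, counted from the reactant at its lowest located minimum, by 2.5 kcal/mol.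

And a continuum around the molecule? Going from the gas phase to a conductor-like polarizable continuum model of acetonitrile at B3LYP-D3(BJ)/def2-SVP, in electronic energy, moves the barrier, counted from the reactant at its lowest located minimum, by 0.4 kcal/mol, which counts as about the same, and going from the gas phase to the SMD (solvation model based on density) continuum model of acetonitrile at B3LYP-D3(BJ)/def2-SVP, in electronic energy, moves the barrier, counted from the reactant at its lowest located minimum, by 0.1 kcal/mol, which counts as about the same. Going from the gas phase to a conductor-like polarizable continuum model of toluene at B3LYP-D3(BJ)/def2-SVP, in electronic energy, moves the barrier, counted from the reactant at its lowest located minimum, by 0.2 kcal/mol, which counts as about the same, and going from the gas phase to the SMD (solvation model based on density) continuum model of toluene at B3LYP-D3(BJ)/def2-SVP, in electronic energy, moves the barrier, counted from the reactant at its lowest located minimum, by 0.2 kcal/mol, which counts as about the same.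

Where does the step lead? The step has a reaction energy in electronic energy between the minima at the two ends of the path at ωB97M-V/def2-TZVP//B3LYP-D3(BJ)/def2-SVP in the gas phase that comes to 0.6 kcal/mol. It also has a reaction energy in electronic energy between the minima at the two ends of the path at B3LYP-D3(BJ)/def2-SVP in the gas phase that comes to 0.9 kcal/mol. The separated molecules show a reaction energy in electronic energy between the separate, relaxed molecules of the two sides at ωB97M-V/def2-TZVP//B3LYP-D3(BJ)/def2-SVP in the gas phase that comes to 0.7 kcal/mol. The blind forecast of -4.0 kcal/mol for the reaction energy in electronic energy between the separate, relaxed molecules of the two sides at ωB97M-V/def2-TZVP//B3LYP-D3(BJ)/def2-SVP in the gas phase lies 4.7 kcal/mol under the calculated value.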